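`N#Cc1ccc([C:3]2([C:5](=O)[N:4]=[N+:8]=[N-:6])CC2)cc1`

What sits on and next to the reacting atoms? C5 is a carbonyl carbon that carries the azide chain N4, N8, N6 and is bonded to C3, and C3 is a member of a three-membered ring and bears a benzene ring with a cyano group para to it. C3 carries no hydrogen. The step as drawn is `N#Cc1ccc([C:3]2([C:5](=O)[N:4]=[N+:8]=[N-:6])CC2)cc1>>N#Cc1ccc([C:3]2([N:4]=[C:5]=O)CC2)cc1.[N:8]#[N:6]`.

The step drawn here, read from left to right, is a Curtius rearrangement.

Which molecules stand on each side? The left side holds a single molecule, an acyl azide, with a positive formal charge on N8 and a negative formal charge on N6. The right side holds two molecules. One is an isocyanate, in which N4 stands between C3 and C5. The other is dinitrogen, made up of N8 and N6, and it carries no formal charge.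

Which bonds are new on the right, and which are gone? C3-N4 forms, the one new bond of the step. C3-C5 breaks, and N4-N8 breaks as well, so two bonds are lost.

What becomes of the bonds that remain between the reacting atoms? C5-N4, a single bond on the left, rises to a double bond. N8-N6 is drawn double in the azide chain and triple in the dinitrogen.

Both reaction energies are taken between the separate, relaxed molecules of the two sides, the reactant side's energy being taken off the product side's; a single level serves throughout, B3LYP-D3(BJ)/def2-SVP in the gas phase, for geometries and harmonic frequencies too; in this class one molecule becomes two; 298.15 K, every species an ideal gas at 1 atm. This step's reaction energy: -40.4 kcal/mol in electronic energy, -54.2 kcal/mol in free energy; the correction is -13.8 kcal/mol. -12.0 kcal/mol is the entropy term by itself: splitting one molecule into two trades vibration for translation and rotation; beside the entropy term stands -1.8 kcal/mol of zero-point energy and thermal enthalpy. Across all classes, over 8,144 computed steps in which one molecule becomes two (none larger than 24 non-hydrogen atoms), the median of the corrections is -15.1 kcal/mol and four in five fall between -17.1 kcal/mol and -13.3 kcal/mol; for a similar step of a class not counted here: take 15.1 kcal/mol off its electronic reaction energy; margin 2.0 kcal/mol. The margin is too narrow for some kinds of splitting, though, which take off about 18 kcal/mol. Counting this class alone, 224 steps give a median correction of -12.7 kcal/mol, four in five between -13.3 kcal/mol and -12.0 kcal/mol; this step lies under that range. With the class known, take 12.7 kcal/mol off a further step's electronic reaction energy to get the one in free energy, with a margin of 0.7 kcal/mol, as far as that range reaches from the median; the two margins come from how far the corrections scatter; the error of the level itself is in neither. This step by the coarser rule: -55.5 kcal/mol, against -54.2 kcal/mol from the calculation, a gap of 1.3 kcal/mol, inside that rule's margin of 2.0 kcal/mol. The class's rule yields -40.4 kcal/mol less 12.7 kcal/mol, that is -53.1 kcal/mol, and leaves 1.1 kcal/mol to the computed -54.2 kcal/mol: outside the class's margin of 0.7 kcal/mol; of the two the class's rule lands nearer. On the same geometries the more reliable ωB97M-V/def2-TZVP gives this step an electronic reaction energy of -49.6 kcal/mol.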